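In `C1CC1[N+:8](=[CH2:5])[O-:2].O=C1OC[CH:4]=[CH:7]1>>O=C1OC[C@H:4]2[CH2:5][N:8](C3CC3)[O:2][C@@H:7]12`, the bonds to be made are C5-C4 and O2-C7, while C5-N8 and C4-C7 each drop to a single bond. The step drawn here, read from left to right, is a 1,3-dipolar cycloaddition of a nitrone to an alkene. The nitrone `[CH2:5]=[N+:8]([O-:2])C1CC1` has N8 as its middle atom, with the formal positive charge. N8 is double-bonded to the methylene end C5, singly bonded to O2, which holds the formal negative charge, and also bears a cyclopropyl group. The alkene `O=C1[CH:7]=[CH:4]CO1` is a five-membered cyclic ester. Its ring runs from the carbonyl carbon through the ring oxygen and a methylene carbon to C4, then on to C7, which is bonded to the carbonyl carbon. Each alkene carbon carries one hydrogen. In the product `O=C1OC[C@H:4]2[CH2:5][N:8](C3CC3)[O:2][C@@H:7]12`, C5 is attached to C4 and O2 to C7, and both N8 and O2 are formally neutral. The atoms C4, C5, N8, O2 and C7 make up a new ring, which shares C4-C7 with the cyclic ester. The cyclopropyl group stays on N8, and the product is drawn with a defined configuration at C4 and C7.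

Nothing was optimised in a solvent model: the gas-phase geometries are kept, and the energy in such a model is computed on them as they are; the barriers told here are electronic energies, all at B3LYP-D3(BJ)/def2-SVP; the zero of every barrier is the separated molecules. This step's barrier is 6.7 kcal/mol in a conductor-like polarizable continuum model of acetonitrile and 6.3 kcal/mol in the SMD (solvation model based on density) continuum model of acetonitrile; that makes a shift of -0.4 kcal/mol. With 513 steps of this class counted, a median shift of -0.6 kcal/mol is found, and a span of -1.0 kcal/mol to -0.1 kcal/mol for eight of ten; this step belongs to those counted and lies within that span. Turning to a further step of this class, the estimate of the barrier in the SMD model of acetonitrile is the value in the conductor-like model of acetonitrile less 0.6 kcal/mol, the margin being 0.5 kcal/mol, the farthest that the span runs from its median; what the margin covers is the shift's spread among the counted steps, not a model's error; more than half of the median shift is margin here (0.5 kcal/mol of 0.6 kcal/mol): the direction carries to a further step, the size much less so. Taking this step as the case, 6.7 kcal/mol less 0.6 kcal/mol is 6.1 kcal/mol; in the SMD model of acetonitrile the calculation finds 6.3 kcal/mol, and that leaves 0.2 kcal/mol, inside the margin; the barrier in the conductor-like model of acetonitrile, left as it is, lies 0.4 kcal/mol from the value computed in the SMD model of acetonitrile. On the same geometries the more reliable ωB97M-V/def2-TZVP puts this step's gas-phase barrier 7.2 kcal/mol higher than B3LYP-D3(BJ)/def2-SVP does.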